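`c1coc(/[CH:3]=[CH:9]/[CH:1]=[CH2:7])c1.O=C[C:8](Cl)=[CH2:5]`

Let us start with what sits where on the board. In the first molecule a furyl group stands on C3, and C3 is joined through C9 and C1 to the methylene end C7. In the second, C8 carries a chlorine and a formyl group, and its double-bond partner C5 is a bare methylene end. Here is the step as drawn: `c1coc(/[CH:3]=[CH:9]/[CH:1]=[CH2:7])c1.O=C[C:8](Cl)=[CH2:5]>>O=C[C@@:8]1(Cl)[C@@H:3](c2ccco2)[CH:9]=[CH:1][CH2:7][CH2:5]1`.

The step drawn here, read from left to right, is a Diels-Alder reaction.

Reading across, we see two bonds form: C7-C5 and C3-C8 close a six-membered ring. C9-C3, C7-C1 and C5-C8 each drop to a single bond, and C1-C9 rises to a double bond.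

What height should we put on this from the structures? The forecaster reasoned that the formyl group and the chlorine should pull electron density out of the C5-C8 double bond. It reasoned that the furyl group should push density into the diene, and that this matching should lower the barrier.

To speak of a height we need a convention. Unless something else is named, barriers are counted from the separated molecules and given in electronic energy, in the gas phase, at ωB97M-V/def2-TZVP//B3LYP-D3(BJ)/def2-SVP. For this saddle point the calculation finds a barrier of 12.6 kcal/mol at ωB97M-V/def2-TZVP//B3LYP-D3(BJ)/def2-SVP in the gas phase, in electronic energy, above the separated molecules. The blind forecast of 15.0 kcal/mol for the barrier in electronic energy above the separated molecules at ωB97M-V/def2-TZVP//B3LYP-D3(BJ)/def2-SVP in the gas phase came out 2.4 kcal/mol too high.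

Now we walk through the kinds of energy for that same saddle point. With zero-point energy included, we have a barrier of 14.5 kcal/mol at ωB97M-V/def2-TZVP//B3LYP-D3(BJ)/def2-SVP in the gas phase, in electronic energy with zero-point energy, above the separated molecules. Enthalpy brings a barrier of 13.9 kcal/mol at ωB97M-V/def2-TZVP//B3LYP-D3(BJ)/def2-SVP in the gas phase, in enthalpy, above the separated molecules. In free energy the climb comes out as a barrier of 27.8 kcal/mol at ωB97M-V/def2-TZVP//B3LYP-D3(BJ)/def2-SVP in the gas phase, in free energy (harmonic, 1 atm), above the separated molecules.

The treatment of low modes after Grimme gives each vibration an entropy between that of a harmonic oscillator and that of a free rotor, the softer vibrations lying closer to the rotor, while zero-point energy and enthalpy stay harmonic. That treatment brings us to a barrier of 28.7 kcal/mol at ωB97M-V/def2-TZVP//B3LYP-D3(BJ)/def2-SVP in the gas phase, in free energy (low modes after Grimme, 1 atm), above the separated molecules. Turning to the other standard state, we write down a barrier of 25.9 kcal/mol at ωB97M-V/def2-TZVP//B3LYP-D3(BJ)/def2-SVP in the gas phase, in free energy (harmonic, 1 M), above the separated molecules. Beside it goes a barrier of 26.8 kcal/mol at ωB97M-V/def2-TZVP//B3LYP-D3(BJ)/def2-SVP in the gas phase, in free energy (low modes after Grimme, 1 M), above the separated molecules.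

Next we keep the geometries and vary the method. One set of structures, the saddle point and the minima on both sides as optimised at B3LYP-D3(BJ)/def2-SVP, gives a barrier in electronic energy above the separated molecules in the gas phase of 3.7 kcal/mol at B3LYP-D3(BJ)/def2-SVP, 3.6 kcal/mol at B3LYP-D3(BJ)/6-31G(d), 2.5 kcal/mol at PBE0-D3(BJ)/def2-SVP and 12.6 kcal/mol at ωB97M-V/def2-TZVP. Now each against the geometry's own level. With B3LYP-D3(BJ)/def2-SVP as the reference, B3LYP-D3(BJ)/6-31G(d)//B3LYP-D3(BJ)/def2-SVP moves the barrier, counted from the separated molecules, by no more than 0.1 kcal/mol, in electronic energy in the gas phase: the two values count as about the same. Then, with B3LYP-D3(BJ)/def2-SVP as the reference, PBE0-D3(BJ)/def2-SVP//B3LYP-D3(BJ)/def2-SVP gives a barrier, counted from the separated molecules, that is 1.2 kcal/mol lower, in electronic energy in the gas phase.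

Continuum media come last on our list. At B3LYP-D3(BJ)/def2-SVP, in electronic energy, a conductor-like polarizable continuum model of acetonitrile in place of the gas phase moves the barrier, counted from the separated molecules, by 0.7 kcal/mol: the two values count as about the same. Next, at B3LYP-D3(BJ)/def2-SVP, in electronic energy, the SMD (solvation model based on density) continuum model of acetonitrile in place of the gas phase moves the barrier, counted from the separated molecules, by 0.8 kcal/mol: the two values count as about the same. Then, at B3LYP-D3(BJ)/def2-SVP, in electronic energy, a conductor-like polarizable continuum model of toluene in place of the gas phase moves the barrier, counted from the separated molecules, by 0.3 kcal/mol: the two values count as about the same. Finally, at B3LYP-D3(BJ)/def2-SVP, in electronic energy, the SMD (solvation model based on density) continuum model of toluene in place of the gas phase moves the barrier, counted from the separated molecules, by 0.1 kcal/mol: the two values count as about the same.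

Where does the step lead? The forecaster reasoned that trading two pi bonds for two sigma bonds should release energy. It expected the furyl group's lost conjugation with the diene and the quaternary centre at C8 to trim that release slightly.

The step ends on a reaction energy of -43.1 kcal/mol at ωB97M-V/def2-TZVP//B3LYP-D3(BJ)/def2-SVP in the gas phase, in electronic energy, between the separate, relaxed molecules of the two sides. The blind forecast of -33.0 kcal/mol for the reaction energy in electronic energy between the separate, relaxed molecules of the two sides at ωB97M-V/def2-TZVP//B3LYP-D3(BJ)/def2-SVP in the gas phase came out 10.1 kcal/mol too high. Its path has a reaction energy of -33.7 kcal/mol at ωB97M-V/def2-TZVP//B3LYP-D3(BJ)/def2-SVP in the gas phase, in electronic energy, between the minima at the two ends of the path. The same path shows a reaction energy of -27.4 kcal/mol at B3LYP-D3(BJ)/def2-SVP in the gas phase, in electronic energy, between the minima at the two ends of the path.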